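In `C[Si](C)(C)[C:8](C)=[CH2:7]` the alkene carbon C8 carries a trimethylsilyl group and a methyl group, and C7 at the other end of the double bond is a methylene end. In `FC(F)(F)[C:3](=[O:1])[O:9][OH:6]` C3 carries a trifluoromethyl group and the carbonyl oxygen O1, and its O9 leads on to O6, which holds H6.

What do these two molecules become? The step as drawn is `C[Si](C)(C)[C:8](C)=[CH2:7].FC(F)(F)[C:3](=[O:1])[O:9][OH:6]>>C[Si](C)(C)[C@:8]1(C)[CH2:7][O:6]1.FC(F)(F)[C:3]([OH:1])=[O:9]`. The step drawn here, read from left to right, is an epoxidation of an alkene by a peracid (the Prilezhaev reaction).

Which bonds change? Three bonds form and two break. C7-O6 and C8-O6 form and close a three-membered ring, H6-O1 forms, and O6-H6 and O6-O9 break. In the drawing C7-C8 drops to a single bond, C3-O1 drops to a single bond, and O9-C3 rises to a double bond.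

Where do the structures come from? The saddle point and the minima on both sides were optimised at B3LYP-D3(BJ)/def2-SVP in the gas phase, and every other level here is a single point on those geometries. Three questions are open. How high is the barrier at each level? What reaction energy does each level give? How far does each single-point barrier stand from the barrier at the geometry's own level?

Start with the barrier. The level is B3LYP-D3(BJ)/def2-SVP in the gas phase and the energies are given in electronic energy, unless something else is named; a barrier is counted from the separated molecules. For the geometry's own level the calculation gives a 2.3 kcal/mol barrier in electronic energy above the separated molecules at B3LYP-D3(BJ)/def2-SVP in the gas phase. The first single point yields an 8.8 kcal/mol barrier in electronic energy above the separated molecules at PBE0-D3(BJ)/def2-TZVP//B3LYP-D3(BJ)/def2-SVP in the gas phase. The second single point returns a 10.6 kcal/mol barrier in electronic energy above the separated molecules at ωB97X-D/6-311+G(d,p)//B3LYP-D3(BJ)/def2-SVP in the gas phase. The third single point comes to a 14.4 kcal/mol barrier in electronic energy above the separated molecules at ωB97X-D/def2-TZVP//B3LYP-D3(BJ)/def2-SVP in the gas phase.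

Now the two sides of the step. The geometry's own level comes with a reaction energy in electronic energy between the separate, relaxed molecules of the two sides at B3LYP-D3(BJ)/def2-SVP in the gas phase that comes to -50.7 kcal/mol. The first single point yields a reaction energy in electronic energy between the separate, relaxed molecules of the two sides at PBE0-D3(BJ)/def2-TZVP//B3LYP-D3(BJ)/def2-SVP in the gas phase that comes to -52.7 kcal/mol. The second single point returns a reaction energy in electronic energy between the separate, relaxed molecules of the two sides at ωB97X-D/6-311+G(d,p)//B3LYP-D3(BJ)/def2-SVP in the gas phase that comes to -54.9 kcal/mol. The third single point gives a reaction energy in electronic energy between the separate, relaxed molecules of the two sides at ωB97X-D/def2-TZVP//B3LYP-D3(BJ)/def2-SVP in the gas phase that comes to -52.9 kcal/mol.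

Now the third question, taken in the same order of single points. For the first of them, going from B3LYP-D3(BJ)/def2-SVP to PBE0-D3(BJ)/def2-TZVP//B3LYP-D3(BJ)/def2-SVP, in electronic energy in the gas phase, raises the barrier, counted from the separated molecules, by 6.5 kcal/mol. For the second, going from B3LYP-D3(BJ)/def2-SVP to ωB97X-D/6-311+G(d,p)//B3LYP-D3(BJ)/def2-SVP, in electronic energy in the gas phase, raises the barrier, counted from the separated molecules, by 8.3 kcal/mol. For the third, going from B3LYP-D3(BJ)/def2-SVP to ωB97X-D/def2-TZVP//B3LYP-D3(BJ)/def2-SVP, in electronic energy in the gas phase, raises the barrier, counted from the separated molecules, by 12.1 kcal/mol.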